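Notes to self on one step. Start at the reactant end of the path, before any bond has started to change. There is one molecule here and no partner: `CC(=O)N([SiH3])c1ccc(Cl)cc1`. It is an acetamide whose nitrogen carries two further groups. Reading the whole step with its labels gives `C[C:1](=[O:7])[N:2](c1ccc(Cl)cc1)[SiH3:8]>>C/[C:1]([O:7][SiH3:8])=[N:2]\c1ccc(Cl)cc1`. The step drawn here, read from left to right, is a 1,3-shift of a silyl group from nitrogen to oxygen.

Now the reacting atoms of the reactant, one at a time. C1 is the carbonyl carbon. It bears a methyl group, a double bond to O7 and a single bond to N2. N2 has three single bonds: to C1, to a ring carbon of a para-chlorophenyl group, and to Si8. Si8 carries three hydrogens, and N2 is its one link to the rest of the molecule. O7 is bonded to C1 alone. The aryl ring is six-membered, and its chlorine stands opposite the ring carbon attached to N2.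

Next, the other end of the path: `C/[C:1](=[N:2]\c1ccc(Cl)cc1)[O:7][SiH3:8]`, a silyl imidate. Setting the two structures side by side gives the changes. Si8-O7 forms as a new bond. Si8-N2 breaks. N2-C1 rises to a double bond. C1-O7 drops to a single bond. That makes four bonds on the list: one forms, one breaks, and two change in order alone. C1 stays bonded to both N2 and O7 at both ends, and it stands between the two atoms that exchange the silyl group. In the product, C1 still bears its methyl group, N2 still bears the aryl group, O7 bears the silyl group, and Si8 keeps its three hydrogens. The methyl group, the aryl ring and the chlorine have no bond on the list.

Two things to pin down for later. How much of each change has happened at the saddle point, and where does this step stand among others of its class?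

A bond's progress is the share made of its change in Wiberg bond order from end to end of the path; the energies, electronic, in the gas phase, at B3LYP-D3(BJ)/def2-SVP, count from the minimum at the reactant end of the path. The barrier comes to 12.3 kcal/mol, the reaction energy to +2.6 kcal/mol. At the saddle point Si8-O7 measures 1.94 Å (bond order 0.45) and Si8-N2 measures 2.04 Å (bond order 0.46). On the mean the two forming and breaking bonds have come 52% of their way at the saddle point; the 90 steps of its class computed alike show a median of 50%, eight of ten between 47% and 55%: this step lies inside that span. Cut in two at their median reaction energy, +4.7 kcal/mol, these steps part so: the less uphill half has its saddle points at a median of 49%, the other half at 52%: in this class the bonds have come less far at the saddle points of the less uphill steps; this step is of the less uphill half. Beside two other classes computed alike, from the most downhill on, each with its median reaction energy and the median of how far the bonds have come at its saddle points: a 1,3-dipolar cycloaddition of a nitrile imine to an imine, 39 steps: -52.4 kcal/mol, 21%; a 1,3-dipolar cycloaddition of a nitrile oxide to an imine, 35 steps: -33.2 kcal/mol, 24%; this step's class, 90 steps: +4.7 kcal/mol, 50%. In this step's class the bonds have come within 5 points of the class's median in eight of ten or more of the steps: so much to allow for on a next step of the class; less far the less uphill that next step is.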